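Given `C[CH:9](C)[N+:5](N)(N)/C=[C-:2]/N>>C[CH:9](C)/[C:2](N)=C\[N:5](N)N`, the forecaster thought of an alkyl shift across a three-atom array. The drawing supports that much. N5 bears a positive formal charge, two amino groups and the isopropyl carbon C9. C2 bears a negative formal charge and one amino group, and one vinyl carbon lies between C2 and N5. On the right both formal charges are gone: C9-N5 breaks and C9-C2 forms.

What would such a shift cost, and how long would each bond be at the top of the path? The forecaster reasoned that the shift would be geometrically awkward for a tight path. Both bonds should be long at the transition state, and the secondary carbon C9 should tolerate cationic or radical character there. The breaking bond should be a little shorter than the forming one. The forecaster reasoned that the step would run strongly downhill because the charges would annihilate and a strong carbon-carbon bond would replace a weaker carbon-nitrogen bond. The forecaster argued that this pull would keep the transition state from being late, and that the awkward migration would keep it from being very early. It concluded that the transition state would be central. The barrier should lie somewhat below that of a fully forbidden shift because of the ylide character and the secondary migrating carbon.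

The first thing to establish is the path itself. The optimised structure has a single imaginary frequency of 358i cm-1, and the path runs in one stage.

Next come the distances, beginning on the nitrogen side. The calculation has C9-N5 measuring 1.53 Å at the reactant end of the path, then C9-N5 measuring 2.26 Å at the transition state. The forecast of 2.15 Å for C9-N5 is 0.11 Å shorter than the calculated value and counts as a hit.

The carbon side needs the same scrutiny. Here the calculation has C9-C2 measuring 1.52 Å at the product end of the path, against C9-C2 measuring 2.52 Å at the transition state. As for that distance, the forecast of 2.25 Å for C9-C2 is 0.27 Å shorter than the calculated value.

Distances alone leave the bonding open, and a scale is needed: by bond order is meant the Wiberg bond order in the IAO basis, by charge the IAO charge, at B3LYP-D3(BJ)/def2-SVP.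

What of the formal charges drawn at the two ends of the vinyl unit? The calculation has N5 with a charge of 0.24 e at the reactant end of the path, then N5 with a charge of 0.07 e at the transition state. Across the vinyl unit stands C2 with a charge of -0.26 e at the reactant end of the path, then C2 with a charge of -0.16 e at the transition state. The migrating atom shows C9 with a charge of 0.02 e at the reactant end of the path, then C9 with a charge of 0.00 e at the transition state.

How far has each bond come? The computed values are a C9-C2 bond order of 0.36 and a C9-N5 bond order of 0.32. C9-C2 has made 36% of its change in bond order, and C9-N5 has made 64% of its change in bond order. On average the two forming and breaking bonds stand at 50% of their change in bond order. The motion at the saddle point can be checked too: of the stretching of the two forming and breaking bonds in the imaginary mode, C9-N5 makes up 67%. The two bonds are also compared directly, with a synchronicity of 0.72 at the transition state, and at the transition state, C9-C2 is less advanced than C9-N5. On the overall shape, the blind forecast that the transition state would be central holds: this is a central transition state.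

The remaining questions concern energy. Unless something else is named, an energy here is an electronic energy at ωB97M-V/def2-TZVP on geometries from B3LYP-D3(BJ)/def2-SVP in the gas phase, and a barrier is counted from the minimum at the reactant end of the path. For the step as a whole the calculation has a reaction energy in electronic energy between the minima at the two ends of the path at ωB97M-V/def2-TZVP//B3LYP-D3(BJ)/def2-SVP in the gas phase that comes to -50.6 kcal/mol.

What remains is the climb itself. The barrier in electronic energy above the minimum at the reactant end of the path in the gas phase, always with the saddle point and the minima on both sides as optimised at B3LYP-D3(BJ)/def2-SVP, comes to 39.4 kcal/mol at B3LYP-D3(BJ)/def2-SVP, 46.7 kcal/mol at M06-2X/def2-TZVP and 46.9 kcal/mol at ωB97M-V/def2-TZVP. The blind forecast of 28.0 kcal/mol for the barrier in electronic energy above the minimum at the reactant end of the path at ωB97M-V/def2-TZVP//B3LYP-D3(BJ)/def2-SVP in the gas phase lies 18.9 kcal/mol under the calculated value.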